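`CC(=O)[N-:4]/[N+:8](C)=[N:3]/C.C[C:7](CC#N)=[CH2:2]`

The ring in which the bonds change at the saddle point has five reacting atoms, N3, N8, N4, C7 and C2, and the saddle point is exo: `CC(=O)[N-:4]/[N+:8](C)=[N:3]/C.C[C:7](CC#N)=[CH2:2]>>CC(=O)[N:4]1[N:8](C)[N:3](C)[CH2:2][C@:7]1(C)CC#N`. The step drawn here, read from left to right, is a 1,3-dipolar cycloaddition of an azimine to an alkene. The azimine `C/[N:3]=[N+:8](\C)[N-:4]C(C)=O` is an open chain of three nitrogen atoms. N3 bears a methyl group and is doubly bonded to N8; N8 bears a methyl group and the positive formal charge and is singly bonded to N4; N4 bears an acetyl group and the negative formal charge. The alkene `[CH2:2]=[C:7](C)CC#N` has its double bond C2-C7 between a terminal methylene carbon, C2, and a disubstituted carbon, C7, which bears a methyl group and a cyanomethyl group. N3-C2 forms and N4-C7 forms, while C2-C7 drops to a single bond and N3-N8 drops to a single bond. The product `CC(=O)[N:4]1[N:8](C)[N:3](C)[CH2:2][C@:7]1(C)CC#N` holds a new saturated five-membered ring of three nitrogen atoms and two carbon atoms, free of formal charges: N3 now bears C2, N4 bears C7, and C7 is a stereocentre with four different substituents. The two barriers told here count from the separated molecules; in this class two molecules meet at the saddle point; all at B3LYP-D3(BJ)/def2-SVP in the gas phase, the geometries and harmonic frequencies too. To the electronic barrier is added the change in zero-point energy, the energy that a molecule's vibrations keep even at absolute zero. This step's barrier goes from 4.2 kcal/mol in electronic energy to 5.9 kcal/mol with zero-point energy: by +1.7 kcal/mol. The class is counted over 198 steps: their median correction is +1.6 kcal/mol, and four in five of them fall between +1.2 kcal/mol and +2.0 kcal/mol; the step told here lies inside that range. An estimate for a further step of the class: its electronic barrier and 1.6 kcal/mol on top, give or take 0.4 kcal/mol; at least four counted steps in five bear that out. Here: 5.8 kcal/mol by the sum, 5.9 kcal/mol by the calculation: 0.1 kcal/mol apart, inside the margin. On the same geometries the more reliable ωB97M-V/def2-TZVP gives this step an electronic barrier of 12.6 kcal/mol.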